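`CC[C:6]1=[CH:7][C:8](=O)[C@@H:1]1F`

Take four bonds today, C8-C1, C8-C7, C6-C1 and C7-C6, and keep them in view as you read this reaction: `CC[C:6]1=[CH:7][C:8](=O)[C@@H:1]1F>>CC/[C:6]([CH:7]=[C:8]=O)=[CH:1]/F`. As drawn, from left to right, this step is an electrocyclic ring opening of a cyclobutenone to a vinylketene.

What do you have on the left? A ring of four carbon atoms, C6, C7, C8 and C1, closed by the bond between C1 and C6. C6 and C7 share the ring's double bond. C6 carries the ethyl group, and C7 carries one hydrogen. C8 is the carbonyl carbon, with its oxygen doubly bound and C7 and C1 as its ring neighbours. C1 is the saturated carbon of the ring: it bears one hydrogen and the fluorine atom, and it is a stereocentre as drawn.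

Which bond is lost? One, C8-C1, and no new bond joins a fresh pair of atoms, so the ring is gone. What becomes of the other three? C7-C6 drops to a single bond. C6-C1 rises to a double bond. C8-C7 rises to a double bond.

What is new on the right, then? An open chain. C8 now bears two double bonds, one to C7 and one to its oxygen. C1 is a carbon of a double bond, still with its hydrogen and fluorine, and it is no longer a stereocentre. Across C6-C1, the structure as drawn has the fluorine trans to the ethyl group.

Gas phase, electronic energies, barriers from the reactant at its lowest located minimum; the geometries come from B3LYP-D3(BJ)/def2-SVP. 35.0 kcal/mol at B3LYP-D3(BJ)/def2-SVP, 34.3 kcal/mol at B3LYP-D3(BJ)/def2-TZVP: this step's barrier moves by -0.7 kcal/mol between the two. Its class, 578 steps computed alike, has a median of -1.3 kcal/mol for that change, with eight of ten from -2.1 kcal/mol to -0.7 kcal/mol: this step lies at the upper edge of that span. Add the class's median to a barrier at B3LYP-D3(BJ)/def2-SVP: in eight of ten or more of these steps the sum lay within 0.8 kcal/mol of the barrier at B3LYP-D3(BJ)/def2-TZVP; on a next step of the class allow for as much. Held against this step: the sum, 33.7 kcal/mol, lies 0.6 kcal/mol from the barrier at B3LYP-D3(BJ)/def2-TZVP, 34.3 kcal/mol: inside the allowance.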